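`O=[C:8]1[CH:7]=[C:2](c2ccccc2)[C@H:3]1c1ccncc1`

Start with the four-membered ring. C2 carries a phenyl group, C3 carries a pyridyl group and one hydrogen, and C7 carries one hydrogen and stands between C2 and the carbonyl carbon C8. The pyridyl group therefore sits on a saturated carbon, right next to the carbonyl.

The step as drawn is `O=[C:8]1[CH:7]=[C:2](c2ccccc2)[C@H:3]1c1ccncc1>>O=[C:8]=[CH:7]/[C:2](c1ccccc1)=[CH:3]/c1ccncc1`.

C8-C3 breaks, C8-C7 rises to a double bond, C2-C3 rises to a double bond, and C7-C2 drops to a single bond. On the right-hand side, C8 sits in a ketene unit and the pyridyl group stands on the alkene carbon C3.

As drawn, from left to right, this step is an electrocyclic ring opening of a cyclobutenone to a vinylketene.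

The forecaster reasoned that the tight four-membered ring should favour opening. It thought that a strong carbon-carbon sigma bond would go over into the pi bonds of a ketene, and that this trade would cost energy. The forecaster expected the phenyl and pyridyl groups to help the open form through one conjugated chain. It argued that the somewhat electron-poor pyridyl ring would help a little less. The forecaster concluded that the reaction should end close to balanced and slightly uphill. It expected the aryl groups to ease the transition state a little by supporting the partly formed pi system.

For what follows, the level is ωB97M-V/def2-TZVP//B3LYP-D3(BJ)/def2-SVP in the gas phase and the energies are given in electronic energy, unless something else is named; a barrier is counted from the minimum at the reactant end of the path. The calculation gives a barrier of 24.2 kcal/mol in electronic energy above the minimum at the reactant end of the path at ωB97M-V/def2-TZVP//B3LYP-D3(BJ)/def2-SVP in the gas phase. On that climb, the blind forecast of 27.0 kcal/mol for the barrier in electronic energy above the minimum at the reactant end of the path at ωB97M-V/def2-TZVP//B3LYP-D3(BJ)/def2-SVP in the gas phase was 2.8 kcal/mol too high.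

Adding zero-point energy leaves a barrier of 22.6 kcal/mol in electronic energy with zero-point energy above the minimum at the reactant end of the path at ωB97M-V/def2-TZVP//B3LYP-D3(BJ)/def2-SVP in the gas phase. Beside that, going from electronic energy to electronic energy with zero-point energy at B3LYP-D3(BJ)/def2-SVP in the gas phase lowers the barrier, counted from the minimum at the reactant end of the path, by 1.6 kcal/mol. The enthalpy version is a barrier of 22.6 kcal/mol in enthalpy above the minimum at the reactant end of the path at ωB97M-V/def2-TZVP//B3LYP-D3(BJ)/def2-SVP in the gas phase. Free energy brings a barrier of 23.0 kcal/mol in free energy (harmonic, 1 atm) above the minimum at the reactant end of the path at ωB97M-V/def2-TZVP//B3LYP-D3(BJ)/def2-SVP in the gas phase, and going from electronic energy to free energy (harmonic, 1 atm) at B3LYP-D3(BJ)/def2-SVP in the gas phase lowers the barrier, counted from the minimum at the reactant end of the path, by 1.2 kcal/mol.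

The treatment of low modes after Grimme places each vibration's entropy between that of a harmonic oscillator and that of a free rotor, closer to the rotor the softer the vibration, and it leaves zero-point energy and enthalpy harmonic. With it, the step has a barrier of 22.8 kcal/mol in free energy (low modes after Grimme, 1 atm) above the minimum at the reactant end of the path at ωB97M-V/def2-TZVP//B3LYP-D3(BJ)/def2-SVP in the gas phase. Alongside stands this shift: going from electronic energy to free energy (low modes after Grimme, 1 atm) at B3LYP-D3(BJ)/def2-SVP in the gas phase lowers the barrier, counted from the minimum at the reactant end of the path, by 1.4 kcal/mol. A change of standard state brings a barrier of 23.0 kcal/mol in free energy (harmonic, 1 M) above the minimum at the reactant end of the path at ωB97M-V/def2-TZVP//B3LYP-D3(BJ)/def2-SVP in the gas phase. Its partner is a barrier of 22.8 kcal/mol in free energy (low modes after Grimme, 1 M) above the minimum at the reactant end of the path at ωB97M-V/def2-TZVP//B3LYP-D3(BJ)/def2-SVP in the gas phase.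

Now the method, with the structures left alone. With the saddle point and the minima on both sides kept as optimised at B3LYP-D3(BJ)/def2-SVP, the barrier in electronic energy above the minimum at the reactant end of the path in the gas phase comes to 19.8 kcal/mol at B3LYP-D3(BJ)/def2-SVP, 20.5 kcal/mol at B3LYP/6-31G(d), 25.0 kcal/mol at ωB97X-D/6-311+G(d,p) and 24.2 kcal/mol at ωB97M-V/def2-TZVP. Taken one at a time, going from B3LYP-D3(BJ)/def2-SVP to B3LYP/6-31G(d)//B3LYP-D3(BJ)/def2-SVP, in electronic energy in the gas phase, moves the barrier, counted from the minimum at the reactant end of the path, by 0.7 kcal/mol, which counts as about the same. Next, going from B3LYP-D3(BJ)/def2-SVP to ωB97X-D/6-311+G(d,p)//B3LYP-D3(BJ)/def2-SVP, in electronic energy in the gas phase, raises the barrier, counted from the minimum at the reactant end of the path, by 5.2 kcal/mol.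

Continuum solvent goes on last. For the first solvent, going from the gas phase to a conductor-like polarizable continuum model of toluene at B3LYP-D3(BJ)/def2-SVP, in electronic energy, moves the barrier, counted from the minimum at the reactant end of the path, by 1.0 kcal/mol, which counts as about the same, and going from the gas phase to the SMD (solvation model based on density) continuum model of toluene at B3LYP-D3(BJ)/def2-SVP, in electronic energy, raises the barrier, counted from the minimum at the reactant end of the path, by 1.3 kcal/mol. For the second, going from the gas phase to a conductor-like polarizable continuum model of acetonitrile at B3LYP-D3(BJ)/def2-SVP, in electronic energy, raises the barrier, counted from the minimum at the reactant end of the path, by 1.8 kcal/mol, and going from the gas phase to the SMD (solvation model based on density) continuum model of acetonitrile at B3LYP-D3(BJ)/def2-SVP, in electronic energy, raises the barrier, counted from the minimum at the reactant end of the path, by 2.0 kcal/mol.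

The opening has a reaction energy of 0.4 kcal/mol in electronic energy between the minima at the two ends of the path at B3LYP-D3(BJ)/def2-SVP in the gas phase. It also has a reaction energy of 2.5 kcal/mol in electronic energy between the minima at the two ends of the path at ωB97M-V/def2-TZVP//B3LYP-D3(BJ)/def2-SVP in the gas phase. The blind forecast of 2.0 kcal/mol for the reaction energy in electronic energy between the minima at the two ends of the path at ωB97M-V/def2-TZVP//B3LYP-D3(BJ)/def2-SVP in the gas phase was 0.5 kcal/mol too low, which counts as a hit.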